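`CC(C)c1ccc(Nc2nnc(-c3cccc4c[n:8]ccc34)c3ccccc23)cc1.CNC(=O)[CH2:4][Cl:6]`

N8-C4 and C4-Cl6 are the two bonds I have to deal with in `CC(C)c1ccc(Nc2nnc(-c3cccc4c[n:8]ccc34)c3ccccc23)cc1.CNC(=O)[CH2:4][Cl:6]>>CNC(=O)[CH2:4][n+:8]1ccc2c(-c3nnc(Nc4ccc(C(C)C)cc4)c4ccccc34)cccc2c1.[Cl-:6]`. N8-C4 forms. C4-Cl6 breaks. The step drawn here, read from left to right, is a displacement of halide from an alkyl halide by the ring nitrogen of a pyridine-type heteroarene.

Now I read the atoms. N8 is a ring nitrogen with two ring carbons as neighbours and no hydrogen on it. Its six-membered ring is fused to a benzene ring. That benzene ring carries a second fused ring system with two adjacent ring nitrogens, and this system bears the aryl amino group with its isopropyl substituent. C4 is a methylene carbon. It carries Cl6, and its other heavy neighbour is the carbonyl carbon of the methylamide group. C4 keeps that bond and its two hydrogens, so it is the one atom shared by both changing bonds.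

I check the charges as drawn. Both reactants are neutral. In the products, N8 carries a formal positive charge and Cl6 stands alone as chloride.

What are the two bond lengths at the transition state? My yardsticks are C4-Cl6 at 1.79 Å at the reactant end of the path and N8-C4 at 1.48 Å at the product end of the path. Against those, the calculation has lengths of 1.95 Å for N8-C4 and 2.34 Å for C4-Cl6 at the transition state.

Next question: how much bond is there in each case? I need a scale, and here charges are GFN2-xTB charges and bond orders are Wiberg bond orders from GFN2-xTB, on the potential's geometries. The optimised structure carries N8-C4 with a bond order of 0.40 at the transition state and C4-Cl6 with a bond order of 0.46.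

Which partner supplies the electrons? I look at the charge on each partner. The substrate has given up charge at the transition state, and the chloroacetamide has taken up charge at the transition state.

That leaves the height, and what follows is free energy (low modes after Grimme, 1 atm) from OrbMol v2 in the gas phase, with each barrier counted from the complex of the two partners, wherever nothing else is named. OrbMol v2, a neural network potential taught on ωB97M-V/def2-TZVPD results, gave the structures and energies; only one starting conformer was followed. For this step I write down a barrier of 32.8 kcal/mol.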